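What sits on the reacting atoms of this step, and which bonds change between them?

Start from the drawing: `CC[N:8]=[N+:5]=[N-:9].C1COC(C[C:3]#[CH:1])O1>>CC[n:8]1[n:5][n:9][cH:1][c:3]1CC1OCCO1`.

As drawn, from left to right, this step is a 1,3-dipolar cycloaddition of an azide to an alkyne.

In the azide, N8 carries an ethyl group, N5 in the middle carries the formal positive charge, and N9 at the end carries the formal negative charge and no substituent. In the alkyne, C1 carries one hydrogen and C3 carries a methylene group. That methylene group links C3 to a carbon of a five-membered ring with two oxygens, and this carbon stands between both oxygens. Two bonds form: N8-C3 and N9-C1. N8-N5 and N5-N9 are drawn double in the azide, and C3-C1 is drawn triple in the alkyne. In the product each of these is a bond of a new five-membered ring of three nitrogens and two carbons, and the formal charges are gone. The ethyl group on N8 and the methylene group on C3 now stand on neighbouring ring atoms.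

The level is B3LYP-D3(BJ)/def2-SVP throughout, and the kind of energy is electronic; every barrier is taken from the separated molecules; no structure was relaxed in a solvent model: each such model acts on the gas-phase geometries as they are.

This step's barrier stands at 14.3 kcal/mol in a conductor-like polarizable continuum model of acetonitrile and at 13.3 kcal/mol in the SMD (solvation model based on density) continuum model of acetonitrile; the shift with the change of model is -1.0 kcal/mol.

Across the 465 steps counted in this class, the median of the shifts is -1.1 kcal/mol, and -1.3 kcal/mol to -0.8 kcal/mol is the span of eight in ten; this step belongs to those counted and lies within that span.

For a further step that belongs to this class, the class's rule gives that step's barrier in the SMD model of acetonitrile as the one in the conductor-like model of acetonitrile less 1.1 kcal/mol, the margin being 0.3 kcal/mol, the span's greatest distance from the median; such a margin leaves each model's own error aside.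

On the present step 14.3 kcal/mol less 1.1 kcal/mol comes out at 13.2 kcal/mol; computed in the SMD model of acetonitrile, the barrier is 13.3 kcal/mol, and that leaves 0.1 kcal/mol, inside the margin; had nothing been taken off, 1.0 kcal/mol would lie between the two. On the same geometries the more reliable ωB97M-V/def2-TZVP puts this step's gas-phase barrier 7.0 kcal/mol higher than B3LYP-D3(BJ)/def2-SVP does.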